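`O=[C:2]=[CH:6]Cl.FC(F)(F)c1cccc([CH:5]=[O:8])c1`

C6-C5 and C2-O8 are the bonds that have to be made in `O=[C:2]=[CH:6]Cl.FC(F)(F)c1cccc([CH:5]=[O:8])c1>>O=[C:2]1[C@H:6](Cl)[C@@H:5](c2cccc(C(F)(F)F)c2)[O:8]1`. The step drawn here, read from left to right, is a [2+2] cycloaddition of a ketene with a carbonyl compound to a beta-lactone.

What gives way to make room for them? Neither of the two new bonds costs either molecule an atom or a group. C6-C2 drops to a single bond, and C5-O8 drops to a single bond.

What is the molecule on the left? It is chloroketene. Its carbon C2 stands between C6 and a terminal oxygen that carries no label, with a double bond to each. C6 carries a chlorine and a hydrogen.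

And the molecule on the right? It is an aromatic aldehyde. C5 carries a hydrogen and a benzene ring, and has its double bond to O8. That benzene ring bears a trifluoromethyl group in the meta position to C5.

Which atoms meet? C6 of the ketene meets C5 of the aldehyde, carbon to carbon. C2 of the ketene meets O8 of the aldehyde, carbon to oxygen. Each molecule offers two neighbouring atoms: C2 and C6 from one, C5 and O8 from the other.

What is new in the product? A four-membered ring now runs C2, C6, C5, O8 and back to C2. C2 bears the terminal oxygen as a carbonyl group outside the ring. C6 bears its chlorine and hydrogen, C5 its hydrogen and aryl group, and both are drawn as stereocentres of defined configuration.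

Both barriers are electronic energies in the gas phase, counted from the separated molecules, on geometries from B3LYP-D3(BJ)/def2-SVP. The barrier of this step: 9.8 kcal/mol at B3LYP-D3(BJ)/def2-SVP; 12.1 kcal/mol at B3LYP-D3(BJ)/def2-TZVP; the move, +2.3 kcal/mol. Its class, 357 steps computed alike, has a median of +3.0 kcal/mol for that change, with eight of ten from +2.2 kcal/mol to +4.1 kcal/mol: this step lies inside that span. In eight of ten or more of these steps the class's median, added to the barrier at B3LYP-D3(BJ)/def2-SVP, gave the barrier at B3LYP-D3(BJ)/def2-TZVP to within 1.1 kcal/mol: on a next step of the class computed alike allow for that much. On this step itself 9.8 kcal/mol with the median added gives 12.8 kcal/mol, 0.7 kcal/mol from the 12.1 kcal/mol at B3LYP-D3(BJ)/def2-TZVP: within that allowance.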